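`CC(C)/[CH:3]=[S+:2]/[O-:9].CC(C)C[C:1]#[CH:8]`

Two bonds have to be made in this reaction: C3-C8 forms between the carbon of the three-atom unit and the terminal carbon of the triple bond, and O9-C1 forms between the oxygen of that unit and the internal carbon of the triple bond. In the same step, C3-S2 drops to a single bond and C8-C1 drops to a double bond. No drawn connection is lost: every pair of atoms joined in the reactants remains joined in the product. The S2-O9 link is drawn as a single bond on both sides of the equation. The whole change is written `CC(C)/[CH:3]=[S+:2]/[O-:9].CC(C)C[C:1]#[CH:8]>>CC(C)C[C:1]1=[CH:8][C@@H:3](C(C)C)[S:2][O:9]1`.

The two partners can be described as drawn. The molecule `CC(C)/[CH:3]=[S+:2]/[O-:9]` is a chain of three heavy atoms, C3, S2 and O9. C3 is doubly bonded to S2, which carries a formal positive charge, and S2 is singly bonded to O9, which carries a formal negative charge. C3 bears one hydrogen and an isopropyl group, and that group is drawn trans to O9. The molecule `[CH:8]#[C:1]CC(C)C` has a carbon-carbon triple bond at the end of its chain. Its terminal atom, C8, bears one hydrogen, and C1 bears an isobutyl group through that group's methylene carbon.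

The transition state has a ring of five reacting atoms. The product `CC(C)C[C:1]1=[CH:8][C@@H:3](C(C)C)[S:2][O:9]1` is a neutral ring that runs O9, S2, C3, C8, C1 and back to O9. The isopropyl group remains on C3, which keeps its hydrogen and is now a stereocentre, joined to S2 and C8. The hydrogen remains on C8, now a ring alkene carbon. The isobutyl group remains on C1, which carries the ring oxygen O9 and the double bond to C8. S2 is left with two single bonds, to C3 and O9.

For this reaction's class there is a card, counted over 44 reactions that we computed ourselves; as drawn, each is a 1,3-dipolar cycloaddition of a sulfine (a thiocarbonyl oxide) to an alkyne, and each has a path that joins its two ends; all of them are computed here along the path that bonds the substituted carbon of the alkyne to the oxygen end of the dipole, and vary in the group trans to the oxygen on the thiocarbonyl S-oxide's hydrogen-bearing carbon and in the group on the triple bond. The level is ωB97M-V/def2-TZVP//B3LYP-D3(BJ)/def2-SVP in the gas phase, the energies are electronic, and a barrier counts from the separated molecules. Eight of ten barriers of the card lie between 15.9 kcal/mol and 20.4 kcal/mol; the median is 17.9 kcal/mol. The card's test on itself: each member is left out in turn and given the median of the others; the mean absolute error is 1.3 kcal/mol, and 75% of the estimates lie within two kcal/mol. Made without this reaction, the estimate is 17.9 kcal/mol. The calculation gives a barrier of 20.6 kcal/mol. Among the card's barriers this one lies over the upper end of the span that holds eight of ten. At 2.7 kcal/mol too low, the estimate's miss is larger than the card's mean error of 1.3 kcal/mol. At the saddle point, C3-C8: between 2.06 Å and 2.24 Å in eight of ten of the card's reactions, 2.09 Å by the card's estimate, 2.13 Å in the calculation; O9-C1: between 2.13 Å and 2.42 Å in eight of ten of the card's reactions, 2.36 Å by the card's estimate, 2.31 Å in the calculation. Judged by how far the bond changes have come, the transition state is early.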